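`Br[C:7](=[CH2:6])[CH:9]=[O:5].C1[CH:4]=[CH:8]1>>Br[C:7]1=[CH:9][O:5][C@H:8]2C[C@H:4]2[CH2:6]1`

`CC[C:7](=[CH2:6])[CH:9]=[O:5].C1[CH:4]=[CH:8]1>>CC[C:7]1=[CH:9][O:5][C@H:8]2C[C@H:4]2[CH2:6]1`

As drawn, from left to right, either reaction is a hetero-Diels-Alder reaction of a heterodiene with an alkene.

The single change sits on C7: the bromo member carries a bromine atom there, the ethyl member an ethyl group. Everything else in the two drawings is the same. One partner in each member is an unsaturated aldehyde, with the C6-C7 double bond joined through C7-C9 to the C9-O5 double bond. The other partner is cyclopropene, whose C4-C8 double bond lies in a three-membered ring. Two bonds form: C6-C4 and O5-C8. C6-C7, C9-O5 and C4-C8 each drop to a single bond, and C7-C9 rises to a double bond. C7 takes part in neither new bond and stands next to C6, one end of C6-C4. The products are bicyclic: a six-membered ring of O5, C9, C7, C6, C4 and C8 shares the C4-C8 bond with the three-membered ring. The bromine atom or the ethyl group stays on C7.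

Both members' barriers are counted from the separated molecules; which barrier is the lower is said only for gaps over 1.0 kcal/mol; all barriers here are electronic energies in the gas phase; both levels use one set of geometries, optimised at B3LYP-D3(BJ)/def2-SVP.

The barriers at B3LYP/def2-SVP are 11.6 kcal/mol for the bromo member and 15.3 kcal/mol for the ethyl member: the bromo member has the lower barrier, by 3.7 kcal/mol.

At B3LYP-D3(BJ)/def2-SVP one finds a barrier of 4.4 kcal/mol for the bromo member and of 8.3 kcal/mol for the ethyl member: the bromo member has the lower barrier, by 3.9 kcal/mol.

From B3LYP/def2-SVP to B3LYP-D3(BJ)/def2-SVP the bromo member's barrier moves by -7.2 kcal/mol and the ethyl member's by -7.0 kcal/mol; the gap between the two, counted as the ethyl member's barrier less the bromo member's, changes from +3.7 kcal/mol to +3.9 kcal/mol, by 0.2 kcal/mol.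

For the 110 pairs counted in this class, which 138 reactions make up, barriers move by 7.3 kcal/mol in the median, gaps by 0.3 kcal/mol, each taken without its sign; in eight of ten pairs the gap moves by 0.6 kcal/mol at most; of the 71 pairs whose gap is called at B3LYP/def2-SVP, the order at B3LYP-D3(BJ)/def2-SVP is the same in 64, the reverse in none and too close to call in 7; the count takes in this pair too.

For a further pair of this class, what the gap is at B3LYP/def2-SVP serves as the estimate at B3LYP-D3(BJ)/def2-SVP, and eight of ten stay within 0.6 kcal/mol of that; the barriers themselves move at least twice as far: 7.3 kcal/mol in the median against 0.3 kcal/mol; these numbers leave aside how near either level comes to the truth.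

Worked on this pair: a move of 0.2 kcal/mol, within the allowance of 0.6 kcal/mol; the bromo member has the lower barrier at B3LYP/def2-SVP and at B3LYP-D3(BJ)/def2-SVP alike: the order holds.

How often such an estimate holds was counted on some computed cases of the class; for further cases it may hold less often.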